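What the forecaster could see was the pair of drawn structures, `[H]/N=C(/C=C)CCC=O` and `[H]/N=C1\CCC1CC=O`, along with the list of bonds that change; what it could not see was any energy, any length or any bond order. The structures alone already fix the bookkeeping. In the labelled form, `[H]/N=C(\C[CH2:7][CH:5]=O)[CH:1]=[CH2:4]>>[H]/N=C1\C[CH2:7][CH:1]1[CH2:4][CH:5]=O`, the formyl carbon C5 is attached to the methylene carbon C7, and the vinyl group is made of C1 and C4, with C1 bound to the imine carbon. In the product C7 is joined to C1, so a four-membered carbocycle closes, and the formyl group stands on C4. C7-C5 breaks, C7-C1 forms, C5-C4 forms, and C1-C4 drops to a single bond. No hydrogen changes its place.

From this the forecaster reasoned that one sigma bond and one pi bond would be traded for two sigma bonds in a single event. It reasoned that an exchange of this kind should be costly, since a carbon-carbon bond would have to be given up while its two replacements were only partly made. The forecaster thought that the neighbouring imine and the formyl group itself might ease this somewhat, but it expected the cost to remain. The forecaster judged that the product with its small ring should lie above the reactant, and it inferred that the saddle point would be displaced toward the product side. For the two new bonds it expected distances short of a full bond but clearly developing. The forecaster assumed that C7-C1 would be the slightly shorter of the two, since it thought that closure would be helped by the imine.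

The geometry comes before the energy. At the optimised saddle point the reacting atoms C1, C4, C5 and C7 form a ring of four atoms, and the vibrational analysis gives a single imaginary frequency of 854i cm-1. The ring-closing contact appears as C7-C1 at 2.22 Å at the transition state. The forecast of 2.12 Å for C7-C1 is 0.10 Å shorter than the calculated value and counts as a hit. The bond that carries the migrating formyl group to its new site is found as C5-C4 at 1.69 Å. On this distance, the forecast of 2.20 Å for C5-C4 is 0.51 Å longer than the calculated value. The guess that C7-C1 would be the shorter of the two new bonds does not hold. The bond that is given up stands as C7-C5 at 1.95 Å, to be set beside C7-C5 at 1.51 Å at the reactant end of the path.

A convention is needed for the height of the saddle point: energies are given in electronic energy at M06-2X/def2-TZVP//B3LYP-D3(BJ)/def2-SVP in the gas phase, unless something else is named, and a barrier is counted from the minimum at the reactant end of the path. For the climb the calculation finds a barrier in electronic energy above the minimum at the reactant end of the path at M06-2X/def2-TZVP//B3LYP-D3(BJ)/def2-SVP in the gas phase that comes to 76.5 kcal/mol. The blind forecast of 58.0 kcal/mol for the barrier in electronic energy above the minimum at the reactant end of the path at M06-2X/def2-TZVP//B3LYP-D3(BJ)/def2-SVP in the gas phase lies 18.5 kcal/mol under the calculated value. Between the two minima there is a reaction energy of 0.9 kcal/mol in electronic energy between the minima at the two ends of the path at M06-2X/def2-TZVP//B3LYP-D3(BJ)/def2-SVP in the gas phase.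

The remaining question is where along the path the saddle point lies, and this is asked of the bond orders; by bond order is meant the Wiberg bond order in the IAO basis, by charge the IAO charge, at B3LYP-D3(BJ)/def2-SVP. For the formyl transfer, C5-C4 has covered 68% of the way to its product bond order at the transition state, and for the ring closure, C7-C1 has covered 28% of the way to its product bond order. For the bond being given up, C7-C5 has covered 47% of the way to its product bond order. Over the set, on average the three forming and breaking bonds stand at 48% of their change in bond order. As to the position of the transition state, the blind forecast that the transition state would be late does not hold: the saddle point is central.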